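`COC(=O)[N-:2]/[N+:8](C)=[N:6]/C.N#CC[CH:4]=[CH2:9]>>COC(=O)[N:2]1[N:8](C)[N:6](C)[C@@H:4](CC#N)[CH2:9]1`

`COC(=O)[N-:2]/[N+:8](C)=[N:6]/C.COC(=O)[CH:4]=[CH2:9]>>COC(=O)[N:2]1[N:8](C)[N:6](C)[C@H:4](C(=O)OC)[CH2:9]1`

The two reactions shown share their class: either one, taken from left to right as drawn, is a 1,3-dipolar cycloaddition of an azimine to an alkene.

The single change between the two reactions lies on the alkene carbon C4: the cyanomethyl member has a cyanomethyl group there, the methoxycarbonyl member a methoxycarbonyl group. On the left-hand side of each member stand two molecules, the same azimine and an alkene. The azimine is a chain of three nitrogens: N2 carries a methoxycarbonyl group of its own and the negative formal charge, N8 carries a methyl group and the positive formal charge, and N6 carries a methyl group and is joined to N8 by a double bond. The alkene has a double bond between C4 and the terminal methylene carbon C9. The right-hand side of each member is one molecule with a saturated five-membered ring. Its ring atoms, in order, are N2, N8, N6, C4 and C9. In both members, N6-C4 forms and N2-C9 forms. N6-N8 drops to a single bond, C4-C9 drops to a single bond, and the two formal charges are gone. The changed group sits directly on C4 on both sides, on an atom whose bonds change, and on the right-hand side C4 is a ring carbon bonded to N6 and C9. In the cyanomethyl member the methylene carbon of the group is the atom bonded to C4, and the cyano group stands one atom away; in the methoxycarbonyl member the carbonyl carbon is bonded to C4.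

Reaction energies are ranked with their signs, the more negative being the lower, and not ranked at 1.0 kcal/mol or less apart; structures are not part of the comparison: reactants and products are those of B3LYP-D3(BJ)/def2-SVP, and so are the harmonic frequencies; right-hand side less left-hand side, taken between the separate, relaxed molecules of the two sides: that is either member's reaction energy; neither the level nor the medium changes: each number is a reaction energy at B3LYP-D3(BJ)/def2-SVP in the gas phase; the conditions behind a free energy are an ideal gas at 1 atm for each molecule, and 298.15 K; a product that is one molecule has less free motion than the two reactants had, and only the free energy counts that loss of entropy. The cyanomethyl member's reaction energy in electronic energy amounts to -44.9 kcal/mol, the methoxycarbonyl member's to -41.9 kcal/mol; the difference comes to 3.0 kcal/mol, and the lower value belongs to the cyanomethyl member. In free energy the cyanomethyl member shows a reaction energy of -25.9 kcal/mol, the methoxycarbonyl member one of -24.7 kcal/mol: the cyanomethyl member is lower in reaction energy by 1.2 kcal/mol. The difference, the methoxycarbonyl member's reaction energy less the cyanomethyl member's, is what a formal exchange would cost or give: the methoxycarbonyl member's reaction forwards together with the cyanomethyl member's backwards. The shifts from electronic energy to free energy are +19.0 kcal/mol (the cyanomethyl member) and +17.2 kcal/mol (the methoxycarbonyl member); that takes the difference from +3.0 kcal/mol to +1.2 kcal/mol: a change of 1.8 kcal/mol. From 214 reactions of this class 289 pairs were formed and counted: one reaction energy shifts by 19.2 kcal/mol and a pair's difference by 0.6 kcal/mol (median sizes); in eight pairs out of ten the difference changes by 1.0 kcal/mol at most; for the 224 pairs that can be ranked in electronic energy, the ranking in free energy is the same in 208, reversed in none and too close to call in 16; this pair was itself counted. For one more pair from the class, no correction is applied: the difference in electronic energy is taken over in free energy, and eight times out of ten that misses by 1.0 kcal/mol or less; the ranking is kept in 208 of 224 ranked pairs; one reaction energy alone shifts by 19.2 kcal/mol in the median, at least double the 0.6 kcal/mol of a difference; what is measured is the change of the kind of energy, not the error of the harmonic treatment. This pair's own difference changes by 1.8 kcal/mol between the two settings, outside the rule's 1.0 kcal/mol; the cyanomethyl member stays the lower member, in electronic energy and in free energy.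

How often such an estimate holds was counted on some computed cases of the class; for further cases it may hold less often.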